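The reaction is `[CH2:2]=[N+:9]=[N-:1].Fc1ccc(C[C:6]#[CH:8])cc1>>Fc1ccc(C[C:6]2=[CH:8][N:1]=[N:9][CH2:2]2)cc1`. In the alkyne, C6 carries a methylene group that links it to a benzene ring with a fluorine atom para to that link, and C8, the other alkyne carbon, carries a hydrogen atom. In diazomethane, the carbon C2 carries two hydrogen atoms and is doubly bonded to N9, which bears a formal positive charge; N9 is doubly bonded to the terminal atom N1, which bears a formal negative charge. The two ends of this three-atom chain, C2 and N1, add across the triple bond of the alkyne. C2-C6 forms between the carbon end of the chain and the alkyne carbon that carries the methylene group, and N1-C8 forms between the terminal nitrogen and the alkyne carbon that carries hydrogen. In the same step C6-C8 drops to a double bond and C2-N9 drops to a single bond. The product has a new ring of five atoms, in which C2 bears bonds to N9 and C6, N1 bears bonds to N9 and C8, and neither nitrogen carries a formal charge.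

We have computed 44 reactions of this reaction's class ourselves and counted them into a card (the numbers of one class's reactions, counted together); as drawn, each of them is a 1,3-dipolar cycloaddition of a diazo compound to an alkyne; without exception they pair a diazo compound with a terminal alkyne; for each the path counted is the one that bonds the substituted carbon of the alkyne to the carbon end of the dipole. All energies here are electronic, at ωB97M-V/def2-TZVP//B3LYP-D3(BJ)/def2-SVP in the gas phase, and a barrier is measured from the separated molecules. Half of the card's barriers lie under 15.3 kcal/mol, half over it; the middle eight tenths reach from 12.3 kcal/mol to 18.8 kcal/mol. With each member left out in turn, the median of the others misses its barrier by 2.6 kcal/mol on the mean and comes within two kcal/mol for 55% of them. The estimate for this reaction is 15.0 kcal/mol: the median of the members beside it. 16.7 kcal/mol is the barrier from this reaction's own calculation. This barrier lies inside the span in which eight of ten of the card's barriers lie. At 1.7 kcal/mol too low, the estimate's miss is smaller than the card's mean error of 2.6 kcal/mol. At the saddle point, for C2-C6 the card's middle eight tenths run from 2.24 Å to 2.34 Å, the card's estimate is 2.27 Å, the calculated length 2.24 Å; for N1-C8 the card's middle eight tenths run from 2.12 Å to 2.33 Å, the card's estimate is 2.30 Å, the calculated length 2.33 Å.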